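Two new bonds have to be made in `C1CC1[N+:5](=[CH2:2])[O-:1].COC(=O)C[C:8]#[C:7]C>>COC(=O)C[C:8]1=[C:7](C)[O:1][N:5](C2CC2)[CH2:2]1`: C2-C8 and O1-C7. Alongside them, C2-N5 drops to a single bond and C8-C7 drops to a double bond. The step drawn here, read from left to right, is a 1,3-dipolar cycloaddition of a nitrone to an alkyne.

The nitrone `[CH2:2]=[N+:5]([O-:1])C1CC1` is built around N5. This nitrogen carries the positive formal charge and has three neighbours: O1, which carries the negative formal charge; the methylene carbon C2, joined to it by a double bond; and a cyclopropyl group, which stays on N5 in the drawn product. The alkyne `C[C:7]#[C:8]CC(=O)OC` has its triple bond between C7 and C8. C7 bears a methyl group, and C8 bears a methylene carbon that links it to the ester group. The two ends of the triple bond therefore differ, and so do the two ends of the nitrone: the drawn reaction joins C2 to C8, on the side of the ester group, and O1 to C7, on the side of the methyl group.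

The product `COC(=O)C[C:8]1=[C:7](C)[O:1][N:5](C2CC2)[CH2:2]1` holds a five-membered ring. Going round that ring one meets O1, N5, C2, C8 and C7, and C7 closes back onto O1. The ester side chain stays on C8 and the methyl group stays on C7.

Heights and distances between these two sides have to come from the calculation. Unless something else is named, an energy here is an electronic energy at B3LYP-D3(BJ)/def2-SVP in the gas phase and a barrier is counted from the complex of the two partners. Likewise, the bond orders are of Wiberg's kind, in the IAO basis.

The atom pairs to watch along the path are C2 with C8 and O1 with C7. Along the computed path, once 3% of the stretch of the path in which the bonds change lies behind, the electronic energy at B3LYP-D3(BJ)/def2-SVP in the gas phase has come to 9.1 kcal/mol above the complex of the two partners; C2-C8 measures 2.65 Å (bond order 0.06), O1-C7 measures 2.52 Å (0.06).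

How high does the path climb? In the calculation the climb comes out as an 18.8 kcal/mol barrier at B3LYP-D3(BJ)/def2-SVP in the gas phase, in electronic energy, above the complex of the two partners. Right beside it stands a 21.0 kcal/mol barrier at ωB97M-V/def2-TZVP//B3LYP-D3(BJ)/def2-SVP in the gas phase, in electronic energy, above the complex of the two partners.

Where does the transition state lie? The transition state is reached at 41% of the stretch of the path in which the bonds change.

How far have the two forming bonds come there? Early or late is judged here by the bond orders: on average the two forming bonds have come 33% of their way at the transition state (early under 40%, late over 60%), which makes it early; the place on the way, in per cent of the stretch, is a second measure. Along the path the bonds change in one stage.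

The pairs C2 with C8 and O1 with C7 come up once more. Once 100% of the stretch of the path in which the bonds change lies behind, the electronic energy at B3LYP-D3(BJ)/def2-SVP in the gas phase has come to 25.7 kcal/mol below the complex of the two partners; C2-C8 measures 1.54 Å (bond order 0.97), O1-C7 measures 1.46 Å (0.96). The point at 100% of that stretch is not the path's end: its energy stands 11.8 kcal/mol above the minimum at the product end of the path. The calculation gives a reaction energy of -37.5 kcal/mol at B3LYP-D3(BJ)/def2-SVP in the gas phase, in electronic energy, between the minima at the two ends of the path.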